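`Br[c:9]1[cH:3][cH:2]o[cH:8]1.C1CC1[CH:7]=[O:4]`

The bonds change within a ring of six atoms: C2, C3, C9 and C8 of the bromofuran `Br[c:9]1[cH:3][cH:2]o[cH:8]1`, and C7 and O4 of the aldehyde `[O:4]=[CH:7]C1CC1`. C2-C7 forms and C8-O4 forms. C3-C9 rises to a double bond, and C2-C3, C8-C9 and C7-O4 drop to single bonds. The shape of the transition state is exo, and the product is `BrC1=C[C@H]2O[C@@H]1O[C@@H]2C1CC1`.

How high is the saddle point, and what does that height mean? One convention comes ahead of any value: barriers are counted from the separated molecules; unless something else is named they are given in electronic energy, in the gas phase, at ωB97M-V/def2-TZVP//B3LYP-D3(BJ)/def2-SVP. On that footing the calculation finds a barrier in electronic energy above the separated molecules at ωB97M-V/def2-TZVP//B3LYP-D3(BJ)/def2-SVP in the gas phase that comes to 28.2 kcal/mol.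

What does zero-point energy do to this value? The answer is a barrier in electronic energy with zero-point energy above the separated molecules at ωB97M-V/def2-TZVP//B3LYP-D3(BJ)/def2-SVP in the gas phase that comes to 29.6 kcal/mol.

And enthalpy? Here the same saddle point has a barrier in enthalpy above the separated molecules at ωB97M-V/def2-TZVP//B3LYP-D3(BJ)/def2-SVP in the gas phase that comes to 28.8 kcal/mol.

How does the free energy look? The computed frequencies lead to a barrier in free energy (harmonic, 1 atm) above the separated molecules at ωB97M-V/def2-TZVP//B3LYP-D3(BJ)/def2-SVP in the gas phase that comes to 42.8 kcal/mol. At the level of the geometry, going from electronic energy to free energy (harmonic, 1 atm) at B3LYP-D3(BJ)/def2-SVP in the gas phase raises the barrier, counted from the separated molecules, by 14.6 kcal/mol.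

Which treatment do the softest vibrations receive? In the scheme after Grimme the entropy of each vibration lies between that of a harmonic oscillator and that of a free rotor, nearer to the rotor the softer the vibration is, while zero-point energy and enthalpy stay harmonic. With it the step shows a barrier in free energy (low modes after Grimme, 1 atm) above the separated molecules at ωB97M-V/def2-TZVP//B3LYP-D3(BJ)/def2-SVP in the gas phase that comes to 43.3 kcal/mol.

What does the standard state do? The harmonic count then yields a barrier in free energy (harmonic, 1 M) above the separated molecules at ωB97M-V/def2-TZVP//B3LYP-D3(BJ)/def2-SVP in the gas phase that comes to 40.9 kcal/mol. The count after Grimme yields a barrier in free energy (low modes after Grimme, 1 M) above the separated molecules at ωB97M-V/def2-TZVP//B3LYP-D3(BJ)/def2-SVP in the gas phase that comes to 41.4 kcal/mol.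

From where is the climb counted? A second starting point exists beside the one used up to now. For it the optimised structures have a barrier in electronic energy above the complex of the two partners at ωB97M-V/def2-TZVP//B3LYP-D3(BJ)/def2-SVP in the gas phase that comes to 31.0 kcal/mol. The free energy from the same starting point is a barrier in free energy (harmonic, 1 atm) above the complex of the two partners at ωB97M-V/def2-TZVP//B3LYP-D3(BJ)/def2-SVP in the gas phase that comes to 35.8 kcal/mol.

How far apart do the two starting points lie at the level of the geometry? There, counted from the complex of the two partners the barrier in electronic energy at B3LYP-D3(BJ)/def2-SVP in the gas phase is 3.8 kcal/mol higher than counted from the separated molecules. The depth of the complex is no sharp number here: in a double-zeta basis close partners borrow each other's basis functions, and that lowers both the complex and the transition state by a few kcal/mol against the separated molecules.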